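`C[N:6]([CH2:7][CH:1]=[CH2:3])[C:2](c1ccc(F)cc1)=[CH2:4]`

Six atoms make up the ring in which the bonds change at the saddle point: C4, C2, N6, C7, C1 and C3. Where do these atoms stand in the drawn structures? The step as drawn is `C[N:6]([CH2:7][CH:1]=[CH2:3])[C:2](c1ccc(F)cc1)=[CH2:4]>>C/[N:6]=[C:2](\c1ccc(F)cc1)[CH2:4][CH2:3][CH:1]=[CH2:7]`.

In the reactant, N6 carries a methyl group, C7 of the allyl chain and C2. C2 bears the fluorophenyl ring and the double bond to C4, and C1 and C3 share the double bond at the end of the allyl chain. C4-C3 forms and N6-C7 breaks. C2-N6 rises to a double bond, C7-C1 rises to a double bond, C4-C2 drops to a single bond and C1-C3 drops to a single bond. The step drawn here, read from left to right, is a Claisen-type [3,3]-sigmatropic rearrangement of an allyl vinyl or allyl aryl ether, sulfide or amine.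

What shape does the ring take? The saddle point was optimised at B3LYP-D3(BJ)/def2-SVP in the gas phase, as were the minima on both sides, and there the ring is a chair.

How high is the barrier at the level of these structures, and where does the product lie against the reactant? What follows is electronic energy at B3LYP-D3(BJ)/def2-SVP in the gas phase, with each barrier counted from the reactant at its lowest located minimum, wherever nothing else is named. The calculation gives a barrier that comes to 37.2 kcal/mol in electronic energy above the reactant at its lowest located minimum at B3LYP-D3(BJ)/def2-SVP in the gas phase. Beside it stands a reaction energy that comes to -5.4 kcal/mol in electronic energy between the reactant and the product, each at its lowest located minimum at B3LYP-D3(BJ)/def2-SVP in the gas phase.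

What do other levels give on these same structures? Each of them is a single point on those geometries. The first keeps the basis set of the geometry's level and is B3LYP/def2-SVP. Here the step has a barrier that comes to 39.4 kcal/mol in electronic energy above the reactant at its lowest located minimum at B3LYP/def2-SVP//B3LYP-D3(BJ)/def2-SVP in the gas phase. The product side comes with a reaction energy that comes to -4.9 kcal/mol in electronic energy between the reactant and the product, each at its lowest located minimum at B3LYP/def2-SVP//B3LYP-D3(BJ)/def2-SVP in the gas phase. In electronic energy in the gas phase, the change from B3LYP-D3(BJ)/def2-SVP to B3LYP/def2-SVP//B3LYP-D3(BJ)/def2-SVP raises the barrier, counted from the reactant at its lowest located minimum, by 2.2 kcal/mol.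

What happens when the basis set alone changes? The computed step now has a barrier that comes to 36.2 kcal/mol in electronic energy above the reactant at its lowest located minimum at B3LYP-D3(BJ)/def2-TZVP//B3LYP-D3(BJ)/def2-SVP in the gas phase. On the same geometries the product side stands at a reaction energy that comes to -6.1 kcal/mol in electronic energy between the reactant and the product, each at its lowest located minimum at B3LYP-D3(BJ)/def2-TZVP//B3LYP-D3(BJ)/def2-SVP in the gas phase. In electronic energy in the gas phase, the change from B3LYP-D3(BJ)/def2-SVP to B3LYP-D3(BJ)/def2-TZVP//B3LYP-D3(BJ)/def2-SVP moves the barrier, counted from the reactant at its lowest located minimum, by 1.0 kcal/mol: the two values count as about the same.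

One level remains, with another functional on that same basis set. What does it give? On those geometries the step now has a barrier that comes to 40.5 kcal/mol in electronic energy above the reactant at its lowest located minimum at M06-2X/def2-TZVP//B3LYP-D3(BJ)/def2-SVP in the gas phase. With it comes a reaction energy that comes to -5.4 kcal/mol in electronic energy between the reactant and the product, each at its lowest located minimum at M06-2X/def2-TZVP//B3LYP-D3(BJ)/def2-SVP in the gas phase. In electronic energy in the gas phase, the change from B3LYP-D3(BJ)/def2-SVP to M06-2X/def2-TZVP//B3LYP-D3(BJ)/def2-SVP raises the barrier, counted from the reactant at its lowest located minimum, by 3.3 kcal/mol.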